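`C[S:7]Cc1cccc(F)c1.C[CH2:8][Br:4]`

Let us start with what is on the board. The sulfur S7 carries a methyl group and a benzyl group, and the ring of that benzyl group has a fluorine meta to the methylene. In the other molecule, C8 is a methylene with a methyl group on one side and Br4 on the other. We write the step out in full: `C[S:7]Cc1cccc(F)c1.C[CH2:8][Br:4]>>C[S@@+:7](Cc1cccc(F)c1)[CH2:8]C.[Br-:4]`.

The step drawn here, read from left to right, is a bimolecular alkylation of a sulfide by an alkyl halide to a sulfonium salt.

Two bonds change in this drawing: S7-C8 forms and C8-Br4 breaks. The neutral pair on the left becomes a cation with a formal positive charge on S7, along with a bromide anion.

What should the climb cost? The forecaster reasoned that a soft, polarizable sulfur should attack an alkyl halide readily. It expected the benzyl group and the meta fluorine to make S7 slightly less nucleophilic. The forecaster reasoned that the methyl group next to C8 should make that carbon a bit less electrophilic than the carbon of methyl bromide. Bromide should be a good leaving group, and the forecaster thought the continuum would lower the transition state by stabilizing the departing anion. It guessed one figure for the barrier in electronic energy from these points. For the far end of the step, the forecaster reasoned that the new sulfur-carbon bond would be weaker than the broken carbon-bromine bond. It expected ion solvation to compensate, and it guessed an exothermic reaction energy for the separated ions.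

We agree on terms now: the level is ωB97M-V/def2-TZVP//B3LYP-D3(BJ)/ma-def2-SVP (with p functions on hydrogen) in a conductor-like polarizable continuum model of acetonitrile and the energies are given in electronic energy, unless something else is named; a barrier is counted from the separated molecules; the geometries were optimised in that medium too.

The calculation finds an 18.9 kcal/mol barrier in electronic energy above the separated molecules at ωB97M-V/def2-TZVP//B3LYP-D3(BJ)/ma-def2-SVP (with p functions on hydrogen) in a conductor-like polarizable continuum model of acetonitrile. The blind forecast of 23.0 kcal/mol for the barrier in electronic energy above the separated molecules at ωB97M-V/def2-TZVP//B3LYP-D3(BJ)/ma-def2-SVP (with p functions on hydrogen) in a conductor-like polarizable continuum model of acetonitrile came out 4.1 kcal/mol too high.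

That bare electronic energy is where we start, and we now go through the other kinds one at a time. With the zero-point term in place, the step stands at an 18.9 kcal/mol barrier in electronic energy with zero-point energy above the separated molecules at ωB97M-V/def2-TZVP//B3LYP-D3(BJ)/ma-def2-SVP (with p functions on hydrogen) in a conductor-like polarizable continuum model of acetonitrile.

The enthalpy of activation is the difference in heat content between the saddle point and the separated molecules, meaning the electronic energy plus the zero-point and thermal terms and the pressure-volume work. For the enthalpy, we write down a 19.3 kcal/mol barrier in enthalpy above the separated molecules at ωB97M-V/def2-TZVP//B3LYP-D3(BJ)/ma-def2-SVP (with p functions on hydrogen) in a conductor-like polarizable continuum model of acetonitrile.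

The free energy is next, and the computed value is a 28.9 kcal/mol barrier in free energy (harmonic, 1 atm) above the separated molecules at ωB97M-V/def2-TZVP//B3LYP-D3(BJ)/ma-def2-SVP (with p functions on hydrogen) in a conductor-like polarizable continuum model of acetonitrile. Going from electronic energy to free energy (harmonic, 1 atm) at B3LYP-D3(BJ)/ma-def2-SVP (with p functions on hydrogen) in a conductor-like polarizable continuum model of acetonitrile raises the barrier, counted from the separated molecules, by 10.0 kcal/mol. Treating the low modes after Grimme, we arrive at a 30.8 kcal/mol barrier in free energy (low modes after Grimme, 1 atm) above the separated molecules at ωB97M-V/def2-TZVP//B3LYP-D3(BJ)/ma-def2-SVP (with p functions on hydrogen) in a conductor-like polarizable continuum model of acetonitrile.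

The final entry in this column is the standard state. With harmonic modes we have a 27.0 kcal/mol barrier in free energy (harmonic, 1 M) above the separated molecules at ωB97M-V/def2-TZVP//B3LYP-D3(BJ)/ma-def2-SVP (with p functions on hydrogen) in a conductor-like polarizable continuum model of acetonitrile. With the low modes after Grimme we note a 28.9 kcal/mol barrier in free energy (low modes after Grimme, 1 M) above the separated molecules at ωB97M-V/def2-TZVP//B3LYP-D3(BJ)/ma-def2-SVP (with p functions on hydrogen) in a conductor-like polarizable continuum model of acetonitrile.

Where does the step lead? The calculation reports a reaction energy in electronic energy between the minima at the two ends of the path at ωB97M-V/def2-TZVP//B3LYP-D3(BJ)/ma-def2-SVP (with p functions on hydrogen) in a conductor-like polarizable continuum model of acetonitrile that comes to -10.5 kcal/mol. The geometry method has a reaction energy in electronic energy between the minima at the two ends of the path at B3LYP-D3(BJ)/ma-def2-SVP (with p functions on hydrogen) in a conductor-like polarizable continuum model of acetonitrile that comes to -10.7 kcal/mol. The separated species show a reaction energy in electronic energy between the separate, relaxed molecules of the two sides at ωB97M-V/def2-TZVP//B3LYP-D3(BJ)/ma-def2-SVP (with p functions on hydrogen) in a conductor-like polarizable continuum model of acetonitrile that comes to -6.4 kcal/mol. The blind forecast of -4.0 kcal/mol for the reaction energy in electronic energy between the separate, relaxed molecules of the two sides at ωB97M-V/def2-TZVP//B3LYP-D3(BJ)/ma-def2-SVP (with p functions on hydrogen) in a conductor-like polarizable continuum model of acetonitrile came out 2.4 kcal/mol too high.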